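Let us begin at the reactant end of the path, with the two molecules as drawn. On the left you have the nitrone `C=CC[N+:2](=[CH2:6])[O-:1]`, and beside it the alkene `C/[CH:8]=[CH:3]/[N+](=O)[O-]`. What do you see in the nitrone? N2 carries an allyl group and a formal positive charge. It is double-bonded to the methylene carbon C6, and it holds O1, which carries a formal negative charge. And in the alkene? C8 and C3 are joined by a double bond, C8 bears a methyl group, and C3 bears the nitro group.

Now set this beside the product, `C=CC[N:2]1[CH2:6][C@@H:3]([N+](=O)[O-])[C@H:8](C)[O:1]1`. What do you find there? You find a ring of five atoms, running N2, C6, C3, C8, O1 and back to N2. The nitro group still stands on C3, the methyl group on C8 and the allyl group on N2, and the double bond of the allyl group stays as drawn. The step drawn here, read from left to right, is a 1,3-dipolar cycloaddition of a nitrone to an alkene.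

Which bonds must change, then? Two bonds form: C6-C3 and O1-C8. C6-N2 drops to a single bond, and C3-C8 drops to a single bond. That leaves you four questions for the path. Where does the transition state lie? How high is the barrier? Do the two new bonds change together or one after the other? And how many stages does the path have?

Two conventions come next. What follows is electronic energy at B3LYP-D3(BJ)/def2-SVP in the gas phase wherever nothing else is named, with each barrier counted from the complex of the two partners. The transition state computed for this step is the exo one; the endo one lies lower in energy. And by bond order is meant the Wiberg bond order in the IAO basis.

Now keep your eyes on the two pairs of atoms that have to join, C6 with C3 and O1 with C8. For these two pairs, 1% into the stretch of the path in which the bonds change, the electronic energy at B3LYP-D3(BJ)/def2-SVP in the gas phase stands at 2.1 kcal/mol above the complex of the two partners; C6-C3 is 2.89 Å long (bond order 0.04), O1-C8 is 2.45 Å long (0.08).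

Go on to the top of the barrier. Where on the path is that summit? The transition state lies at 53% of the stretch of the path in which the bonds change, and judged by how far the bond changes have come, the transition state is central. How high is it? The climb comes out as a 10.7 kcal/mol barrier in electronic energy above the complex of the two partners at B3LYP-D3(BJ)/def2-SVP in the gas phase. Beside it stands a 13.0 kcal/mol barrier in electronic energy above the complex of the two partners at ωB97M-V/def2-TZVP//B3LYP-D3(BJ)/def2-SVP in the gas phase.

What about the two new bonds, do they change together or one after the other? O1-C8 is half changed at 55% of the stretch of the path in which the bonds change, and C6-C3 is half changed at 64% of that stretch. And the number of stages? The path has a single stage.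

Now walk on towards the product side and look once more at the same two pairs of atoms. What do their distances and bond orders look like there? Here, 75% into the stretch of the path in which the bonds change, the electronic energy at B3LYP-D3(BJ)/def2-SVP in the gas phase stands at 3.7 kcal/mol above the complex of the two partners; C6-C3 is 1.99 Å long (bond order 0.63), O1-C8 is 1.70 Å long (0.72). At 75% of that stretch the path is not yet at its end: the energy there lies 25.4 kcal/mol above the minimum at the product end of the path. The calculation gives a reaction energy in electronic energy between the minima at the two ends of the path at B3LYP-D3(BJ)/def2-SVP in the gas phase that comes to -21.7 kcal/mol.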